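How high a barrier stands between this radical and its ring-closed product? Here is the step as drawn: `c1[c:1]c(c2NC(=O)c3c(nccc3)N(c2n1)CC)OC[CH:7]=[CH2:6]>>c12cccnc1N(CC)c1nc[c:1]3[CH2:6][CH:7]COc3c1NC2=O`. Start with the left side, and ask what you can read off it. C1 is a ring carbon with an unpaired electron. One neighbour of C1 is a ring carbon that carries hydrogen and is bonded to the ring nitrogen. The other neighbour bears the oxygen of the allyl ether. Go along that chain from the oxygen and you meet a methylene group, then C7, then the terminal carbon C6, with a double bond between C7 and C6. Now look at the right side. What has changed? The C6-C1 bond forms, and C6-C7 becomes a single bond. The unpaired electron now sits on C7. In kind, the step is a closure of a six-membered ring by an aryl radical onto an allyl group.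

So how close are C6 and C1 in the transition state? There you find C6-C1 at 2.32 Å in the transition state, and the product has C6-C1 measuring 1.51 Å at the product end of the path. And what about the double bond? For the bond between C6 and C7, the computation yields C6-C7 at 1.32 Å at the path's reactant end, a C6-C7 distance of 1.34 Å in the transition state and a C6-C7 distance of 1.48 Å at the product end.

Now we can turn to the energies. OrbMol v2 (a neural network potential) supplied the energies and structures. Here, barriers start from the minimum on the reactant side, in gas-phase electronic energy. So what is the barrier? This ring closure has a 7.7 kcal/mol barrier. And where does the step end? The calculation arrives at a reaction energy of -39.9 kcal/mol from start to end of the path. The path was followed from one starting conformer. The potential aims to copy ωB97M-V in def2-TZVPD.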